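What sits at the reacting atoms of this reaction? Read it off the drawing with me: `C[C:2](O)=[O:4].C#[C:1][CH:7](C)[NH2:9]>>[H]/[N:9]=[CH:7]\C.C#[C:1][C:2](C)(O)[OH:4]`. In this step, as in every member of its class, a carbon-carbon bond forms, a hydrogen-oxygen bond forms, a carbon-carbon bond breaks, a hydrogen-nitrogen bond breaks, a carbon-nitrogen single bond becomes a double bond and a carbon-oxygen double bond becomes a single bond; the members are steps that start from two molecules, all from a public data set and recomputed here. Membership goes by the changing bonds and by which of them share an atom, not by what else the molecules bear; the largest member has 10 non-hydrogen atoms. On the left you have acetic acid, where C2 carries a methyl group and a hydroxyl group beside its double bond to O4. Next to it stands an amine, where C7 carries a methyl group, one hydrogen, the amino nitrogen N9 and the alkyne carbon C1, the inner carbon of a terminal alkyne. N9 has two hydrogens, and H9 is one of them. Which atoms change partners? C7-C1 breaks and the new C1-C2 bond forms, which hands the alkyne unit from C7 over to C2. N9-H9 breaks and the new H9-O4 bond forms, which hands H9 from the nitrogen over to the oxygen. C7-N9 rises to a double bond, and C2-O4 drops to a single bond. At the saddle point, the reacting atoms C1, C2, O4, H9, N9 and C7 form a ring of six atoms. What comes out? You get an imine, where N9 now bears one hydrogen, and a geminal diol, where C2 now bears the ethynyl group and a second hydroxyl group, O4 with the former H9. On geometries from B3LYP-D3(BJ)/def2-SVP throughout: electronic energies in the gas phase, with barriers from the separated molecules. This step's barrier reads 59.6 kcal/mol at M06-2X/def2-TZVP and 60.6 kcal/mol at ωB97M-V/def2-TZVP, a move by +1.0 kcal/mol. The class's own record, 98 steps computed alike: a median move of +1.6 kcal/mol, eight of ten from +0.6 kcal/mol to +2.7 kcal/mol: this step lies inside that span. The barrier at M06-2X/def2-TZVP with the class's median added came within 1.1 kcal/mol of the barrier at ωB97M-V/def2-TZVP in eight of ten or more of these steps: allow for as much on a next step of the class. This step's own two misses: 1.0 kcal/mol with nothing added, 0.6 kcal/mol with the median added (61.2 kcal/mol against 60.6 kcal/mol); the second is within the allowance. This step is one of the 98 steps counted.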